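The forecaster thought of the ring before anything else. The step as drawn is `CC[N+:4](=[CH2:6])[O-:1].CC(C)OC[C:8]#[CH:3]>>CC[N:4]1[CH2:6][C:8](COC(C)C)=[CH:3][O:1]1`. The step drawn here, read from left to right, is a 1,3-dipolar cycloaddition of a nitrone to an alkyne. Partner A is `[CH2:6]=[N+:4]([O-:1])CC`, which bears O1, N4 and C6, and partner B is `[CH:3]#[C:8]COC(C)C`, which bears C3 and C8.

In partner A, N4 carries the ethyl group and a formal positive charge, O1 carries a formal negative charge, and C6 is a bare methylene end doubly bonded to N4. In partner B, C3 is the terminal alkyne carbon and carries the one alkyne hydrogen. C8 carries a methylene group, which leads on to an ether oxygen and an isopropyl group. Two bonds form, C6-C8 and O1-C3, and they close a five-membered ring of N4, C6, C8, C3 and O1. C6-N4 drops to a single bond. C8-C3 is a triple bond in partner B and a double bond in the ring. In the product N4 keeps its ethyl group, and the side chain stays on C8.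

The forecaster reasoned that the bare methylene end would leave C6 open to attack on the substituted alkyne carbon. It judged partner B to be close to electronically neutral. The forecaster thought the ether oxygen too remote to exert more than a weak pull on the triple bond. The forecaster assumed an ordinary frontier-orbital match between the two partners. It expected some thermal cost from alkyne carbons that would have to leave their linear geometry. The forecaster inferred one firm value for the climb from a weakly bound complex of the two partners. The forecaster mistook C6 for the nucleophilic end, which in a nitrone is the oxygen, so it reasoned that C6 would attack C8, and it expected C6-C8 to be the shorter of the two forming bonds. O1-C3 should stay slightly longer. The forecaster concluded that the transition state should be early, because both bonds would still be long and the alkyne only slightly bent. It expected a strongly exothermic ring closure to point the same way.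

The calculation comes next, energies first. What follows is electronic energy at ωB97M-V/def2-TZVP on geometries from B3LYP-D3(BJ)/def2-SVP in the gas phase, with each barrier counted from the complex of the two partners, wherever nothing else is named. The climb can be split by partner. The 11.8 kcal/mol of electronic energy to distort partner A, the 9.5 kcal/mol of electronic energy to distort partner B and the electronic interaction energy of -13.4 kcal/mol between them add up to the barrier of 7.9 kcal/mol in electronic energy above the separated molecules at B3LYP-D3(BJ)/def2-SVP in the gas phase. The electronic distortion energy of partner A at B3LYP-D3(BJ)/def2-SVP in the gas phase, 11.8 kcal/mol, is larger than that of partner B, 9.5 kcal/mol. For the same saddle point the calculation gives a barrier of 19.0 kcal/mol in electronic energy above the complex of the two partners at ωB97M-V/def2-TZVP//B3LYP-D3(BJ)/def2-SVP in the gas phase. The blind forecast of 14.0 kcal/mol for the barrier in electronic energy above the complex of the two partners at ωB97M-V/def2-TZVP//B3LYP-D3(BJ)/def2-SVP in the gas phase proved 5.0 kcal/mol too low. Across the whole step the calculation records a reaction energy that comes to -43.1 kcal/mol in electronic energy between the minima at the two ends of the path at ωB97M-V/def2-TZVP//B3LYP-D3(BJ)/def2-SVP in the gas phase.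

The frontier orbitals of partner A are the HOMO of partner A at -6.1 eV at B3LYP-D3(BJ)/def2-SVP and the LUMO of partner A at -0.7 eV at B3LYP-D3(BJ)/def2-SVP. Those of partner B are the HOMO of partner B at -7.2 eV at B3LYP-D3(BJ)/def2-SVP and the LUMO of partner B at 0.6 eV at B3LYP-D3(BJ)/def2-SVP. The gap from the HOMO of partner A to the LUMO of partner B at B3LYP-D3(BJ)/def2-SVP, 6.7 eV, and the gap from the HOMO of partner B to the LUMO of partner A at B3LYP-D3(BJ)/def2-SVP, 6.6 eV, are about the same.

Geometry comes after the orbitals. The carbon-carbon contact of the optimised saddle point comes to C6-C8 at 2.18 Å at the transition state. The forecast of 2.20 Å for C6-C8 proved 0.02 Å too long, which counts as a hit. The carbon-oxygen contact comes to O1-C3 at 2.09 Å. The forecast of 2.35 Å for O1-C3 proved 0.26 Å too long. The guess that C6-C8 would be the shorter of the two forming bonds did not hold. The finished ring carries C6-C8 at 1.51 Å at the product end of the path and O1-C3 at 1.36 Å.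

Charges are IAO charges and bond orders are Wiberg bond orders in the IAO basis, at B3LYP-D3(BJ)/def2-SVP. The bond order of C6-C8 at the transition state, 0.34, and that of O1-C3, 0.34, are about the same. Elsewhere in the reacting ring the calculation has a bond order of 1.40 for C6-N4 at the transition state, a bond order of 2.47 for C8-C3 and a bond order of 1.23 for N4-O1. Between the partners, partner A has given up 0.04 e of charge at the transition state, and partner B has taken up 0.04 e of charge at the transition state.

Along the path the bonds change in one stage. The computed path has a synchronicity of 0.93 at the transition state. How far have the two forming bonds come? C6-C8 has covered 34% of the way to its product bond order at the transition state, and O1-C3 has covered 30% of the way to its product bond order. On average the two forming bonds stand at 32% of their change in bond order. The blind forecast that the transition state would be early holds: the saddle point is early.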